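The bonds to make in `FC(F)(F)[C:9]#[N+:1][O-:3].CCS(=O)(=O)[C:6]#[N:8]>>CCS(=O)(=O)[c:6]1[o:3][n:1][c:9](C(F)(F)F)[n:8]1` are C9-N8 and O3-C6. We look for a bond to break and the drawing offers none: O3 stays on N1, C9 stays on N1, and C6 stays on N8. In the drawn reactants, C9-N1 is a triple bond to a positively charged nitrogen, N8-C6 is a triple bond, and O3 carries the negative charge. C9 bears the trifluoromethyl group, C6 bears the ethylsulfonyl group, and the product is a ring of five atoms running O3, N1, C9, N8, C6. The step drawn here, read from left to right, is a 1,3-dipolar cycloaddition of a nitrile oxide to a nitrile.

Now the questions for the board. How high is the saddle point between the separated molecules and this ring? Which quantity do we mean when we say "the barrier"? What becomes of the number when we change the kind of energy, and what becomes of it when we keep the geometries and change the method?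

We need a convention to begin with. Energies are given in electronic energy at ωB97M-V/def2-TZVP//B3LYP-D3(BJ)/def2-SVP in the gas phase, unless something else is named, and a barrier is counted from the separated molecules. Our reference for this saddle point is a barrier in electronic energy above the separated molecules at ωB97M-V/def2-TZVP//B3LYP-D3(BJ)/def2-SVP in the gas phase that comes to 11.5 kcal/mol.

Let us walk from the bare electronic energy through the other kinds, one at a time. Zero-point energy is the vibrational energy that a molecule retains in its ground vibrational state. Including it, the calculation arrives at a barrier in electronic energy with zero-point energy above the separated molecules at ωB97M-V/def2-TZVP//B3LYP-D3(BJ)/def2-SVP in the gas phase that comes to 12.2 kcal/mol. Seen as a shift, going from electronic energy to electronic energy with zero-point energy at B3LYP-D3(BJ)/def2-SVP in the gas phase moves the barrier, counted from the separated molecules, by 0.7 kcal/mol, which counts as about the same.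

Enthalpy comes next, with a barrier in enthalpy above the separated molecules at ωB97M-V/def2-TZVP//B3LYP-D3(BJ)/def2-SVP in the gas phase that comes to 11.8 kcal/mol. Written the same way, going from electronic energy to enthalpy at B3LYP-D3(BJ)/def2-SVP in the gas phase moves the barrier, counted from the separated molecules, by 0.3 kcal/mol, which counts as about the same.

Free energy is the next stop on the board, and here we write down a barrier in free energy (harmonic, 1 atm) above the separated molecules at ωB97M-V/def2-TZVP//B3LYP-D3(BJ)/def2-SVP in the gas phase that comes to 25.0 kcal/mol. As a shift, going from electronic energy to free energy (harmonic, 1 atm) at B3LYP-D3(BJ)/def2-SVP in the gas phase raises the barrier, counted from the separated molecules, by 13.5 kcal/mol.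

Now the treatment of low modes enters. With that treatment we have a barrier in free energy (low modes after Grimme, 1 atm) above the separated molecules at ωB97M-V/def2-TZVP//B3LYP-D3(BJ)/def2-SVP in the gas phase that comes to 25.9 kcal/mol. Its shift is this one: going from electronic energy to free energy (low modes after Grimme, 1 atm) at B3LYP-D3(BJ)/def2-SVP in the gas phase raises the barrier, counted from the separated molecules, by 14.4 kcal/mol.

Then we change the standard state, for each treatment of the low modes in turn. The harmonic treatment brings us to a barrier in free energy (harmonic, 1 M) above the separated molecules at ωB97M-V/def2-TZVP//B3LYP-D3(BJ)/def2-SVP in the gas phase that comes to 23.1 kcal/mol. As a shift, going from electronic energy to free energy (harmonic, 1 M) at B3LYP-D3(BJ)/def2-SVP in the gas phase raises the barrier, counted from the separated molecules, by 11.6 kcal/mol. The treatment after Grimme brings us to a barrier in free energy (low modes after Grimme, 1 M) above the separated molecules at ωB97M-V/def2-TZVP//B3LYP-D3(BJ)/def2-SVP in the gas phase that comes to 24.0 kcal/mol. And as a shift, going from electronic energy to free energy (low modes after Grimme, 1 M) at B3LYP-D3(BJ)/def2-SVP in the gas phase raises the barrier, counted from the separated molecules, by 12.5 kcal/mol.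

Next we return to electronic energy and leave the geometries alone. What do the other methods say about this saddle point? With the saddle point and the minima on both sides kept as optimised at B3LYP-D3(BJ)/def2-SVP, the barrier in electronic energy above the separated molecules in the gas phase comes to 7.2 kcal/mol at B3LYP-D3(BJ)/def2-SVP, 12.2 kcal/mol at ωB97X-D/6-311+G(d,p), 11.1 kcal/mol at ωB97X-D/def2-SVP, 14.6 kcal/mol at ωB97X-D/def2-TZVP and 11.5 kcal/mol at ωB97M-V/def2-TZVP.

Taking the comparison one method at a time, going from B3LYP-D3(BJ)/def2-SVP to ωB97X-D/def2-SVP//B3LYP-D3(BJ)/def2-SVP, in electronic energy in the gas phase, raises the barrier, counted from the separated molecules, by 3.9 kcal/mol. Likewise, going from B3LYP-D3(BJ)/def2-SVP to ωB97X-D/6-311+G(d,p)//B3LYP-D3(BJ)/def2-SVP, in electronic energy in the gas phase, raises the barrier, counted from the separated molecules, by 5.0 kcal/mol. To close this set, going from B3LYP-D3(BJ)/def2-SVP to ωB97X-D/def2-TZVP//B3LYP-D3(BJ)/def2-SVP, in electronic energy in the gas phase, raises the barrier, counted from the separated molecules, by 7.4 kcal/mol.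

Where does the step lead? The path ends at the ring of five atoms.

The step shows a reaction energy in electronic energy between the minima at the two ends of the path at B3LYP-D3(BJ)/def2-SVP in the gas phase that comes to -50.8 kcal/mol.

The step has a reaction energy in electronic energy between the minima at the two ends of the path at ωB97M-V/def2-TZVP//B3LYP-D3(BJ)/def2-SVP in the gas phase that comes to -57.1 kcal/mol.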